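Note to self, the silyl diazo case. Start with the substituents. In `C[Si](C)(C)[CH:5]=[N+:8]=[N-:6]`, C5 carries the trimethylsilyl group and one hydrogen and is bonded to N8, which bears the formal plus charge; N6, at the end of the chain, bears the formal minus charge. In `C/[CH:2]=[CH:9]\C=O`, the double bond C9-C2 has a methyl group on C2 and the aldehyde carbonyl group on C9, and these two groups are drawn cis to each other.

The whole reaction as drawn: `C[Si](C)(C)[CH:5]=[N+:8]=[N-:6].C/[CH:2]=[CH:9]\C=O>>C[Si](C)(C)[C@@H:5]1[N:8]=[N:6][C@H:2](C)[C@@H:9]1C=O`

Reading across the arrow, C5-C9 forms and N6-C2 forms, and a ring of five atoms closes: C5, N8, N6, C2 and C9. C5-N8 drops to a single bond, and C9-C2 drops to a single bond. In the product the silyl group stands on C5, the methyl group on C2 and the carbonyl group on C9, with N8 and N6 joined by a double bond.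

As drawn, from left to right, this step is a 1,3-dipolar cycloaddition of a diazo compound to an alkene.

The saddle point and the minima on both sides were optimised at B3LYP-D3(BJ)/def2-SVP in the gas phase. At the saddle point the reacting atoms form a ring of five atoms, and the shape is s-cis: the non-reacting carbonyl group on C9 has its oxygen on the same side of its bond to C9 as the double bond C9-C2. Every other level in these notes is a single point on those structures.

So, the open questions. How high is the barrier at the level of the geometry? What does each other level give for the barrier and for the reaction energy? How large is each shift, and in which direction?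

The setting, unless another is named: electronic energy, B3LYP-D3(BJ)/def2-SVP, the gas phase, with a barrier measured from the separated molecules.

For the saddle point as optimised, the calculation gives a barrier of 10.0 kcal/mol at B3LYP-D3(BJ)/def2-SVP in the gas phase, in electronic energy, above the separated molecules. From end to end, the step has a reaction energy of -24.5 kcal/mol at B3LYP-D3(BJ)/def2-SVP in the gas phase, in electronic energy, between the separate, relaxed molecules of the two sides.

Now the single points, beginning with a change of basis set alone: the calculation yields a barrier of 8.4 kcal/mol at B3LYP-D3(BJ)/6-31G(d)//B3LYP-D3(BJ)/def2-SVP in the gas phase, in electronic energy, above the separated molecules. For the step as a whole, the entry is a reaction energy of -27.2 kcal/mol at B3LYP-D3(BJ)/6-31G(d)//B3LYP-D3(BJ)/def2-SVP in the gas phase, in electronic energy, between the separate, relaxed molecules of the two sides. Against the geometry's own level, from B3LYP-D3(BJ)/def2-SVP to B3LYP-D3(BJ)/6-31G(d)//B3LYP-D3(BJ)/def2-SVP the barrier, counted from the separated molecules, falls by 1.6 kcal/mol; both barriers are in electronic energy in the gas phase.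

The same basis set then comes with the dispersion term removed, and the saddle point now stands at a barrier of 19.3 kcal/mol at B3LYP/6-31G(d)//B3LYP-D3(BJ)/def2-SVP in the gas phase, in electronic energy, above the separated molecules. The two ends of the step are separated by a reaction energy of -16.9 kcal/mol at B3LYP/6-31G(d)//B3LYP-D3(BJ)/def2-SVP in the gas phase, in electronic energy, between the separate, relaxed molecules of the two sides. Set against the reference, from B3LYP-D3(BJ)/def2-SVP to B3LYP/6-31G(d)//B3LYP-D3(BJ)/def2-SVP the barrier, counted from the separated molecules, rises by 9.3 kcal/mol; both barriers are in electronic energy in the gas phase.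

Last, another functional on that basis set: here the calculation arrives at a barrier of 11.3 kcal/mol at M06-2X/6-31G(d)//B3LYP-D3(BJ)/def2-SVP in the gas phase, in electronic energy, above the separated molecules. The step itself comes out with a reaction energy of -33.3 kcal/mol at M06-2X/6-31G(d)//B3LYP-D3(BJ)/def2-SVP in the gas phase, in electronic energy, between the separate, relaxed molecules of the two sides. The shift for this last level closes the notes: from B3LYP-D3(BJ)/def2-SVP to M06-2X/6-31G(d)//B3LYP-D3(BJ)/def2-SVP the barrier, counted from the separated molecules, rises by 1.3 kcal/mol; both barriers are in electronic energy in the gas phase.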